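`C[CH:6]=[N+:9]=[N-:7].C[CH:3]=[S:5]`

Let us start by drawing the ring of five atoms in which the bonds change: C6, N9, N7, C3 and S5, in that order around the board, with S5 joined back onto C6. The whole step, with its labels, is `C[CH:6]=[N+:9]=[N-:7].C[CH:3]=[S:5]>>C[C@@H:6]1[N:9]=[N:7][C@@H:3](C)[S:5]1`. The step drawn here, read from left to right, is a 1,3-dipolar cycloaddition of a diazo compound to a thiocarbonyl group.

Take the two partners in turn. In `C[CH:6]=[N+:9]=[N-:7]` the chain runs from a methyl group to C6, then to N9, then to N7; C6 carries one hydrogen, N9 bears the formal positive charge and N7, at the terminus, the formal negative charge. In `C[CH:3]=[S:5]` a methyl group and one hydrogen stand on C3, and C3 is double-bonded to S5. Now the other side of the arrow, `C[C@@H:6]1[N:9]=[N:7][C@@H:3](C)[S:5]1`. Two new bonds close the ring: C6-S5 forms and N7-C3 forms. C6-N9 drops to a single bond, and S5-C3 drops to a single bond. C6 and C3 each start as a carbon with one hydrogen, one methyl group and a double bond, and each ends as a ring carbon with four single bonds. S5 starts with one neighbour and ends with two, C6 and C3. N9 and N7 carry no formal charge in the drawn product, and a double bond joins them there.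

Two conventions go on the board. The level is B3LYP-D3(BJ)/def2-SVP in the gas phase and the energies are given in electronic energy, unless something else is named; a barrier is counted from the complex of the two partners. Bond orders are Wiberg bond orders in the IAO basis and charges are IAO charges.

Our eye goes to two pairs of atoms, C6 with S5 and N7 with C3. 2% into the stretch of the path in which the bonds change, the electronic energy at B3LYP-D3(BJ)/def2-SVP in the gas phase stands at 1.2 kcal/mol above the complex of the two partners; C6-S5 is 2.84 Å long (bond order 0.09), N7-C3 is 2.63 Å long (0.10).

Where does the transition state lie? The transition state comes at 36% of the stretch of the path in which the bonds change. How high does it stand? We read a barrier of 4.1 kcal/mol in electronic energy above the complex of the two partners at B3LYP-D3(BJ)/def2-SVP in the gas phase. Beside it stands a barrier of 4.9 kcal/mol in electronic energy above the complex of the two partners at ωB97M-V/def2-TZVP//B3LYP-D3(BJ)/def2-SVP in the gas phase. How much of the bond change has happened at that saddle point? The two forming bonds have made 27% of their change in bond order at the transition state, on average: by that measure (under 40% early, over 60% late) it is early; where it lies on the way, in per cent of the stretch, is another measure. Which of C6-S5 and N7-C3 has come further there? C6-S5 and N7-C3 are about equally far along at the transition state.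

And across the whole stretch, do these two bonds change together or one after the other? Along the path C6-S5 and N7-C3 change together. C6-S5 is half changed at 53% of the stretch of the path in which the bonds change, and N7-C3 is half changed at 56% of that stretch. The path runs in one stage.

Back to our two pairs, C6 with S5 and N7 with C3. 96% into the stretch of the path in which the bonds change, the electronic energy at B3LYP-D3(BJ)/def2-SVP in the gas phase stands at 23.2 kcal/mol below the complex of the two partners; C6-S5 is 2.00 Å long (bond order 0.88), N7-C3 is 1.57 Å long (0.92). The point at 96% of that stretch is not the path's end: its energy stands 4.9 kcal/mol above the minimum at the product end of the path. The step as a whole carries a -28.1 kcal/mol reaction energy in electronic energy between the minima at the two ends of the path at B3LYP-D3(BJ)/def2-SVP in the gas phase. For steps of this kind the more reliable ωB97M-V/def2-TZVP puts the reaction energy about 8 kcal/mol lower than B3LYP-D3(BJ)/def2-SVP does, which would make it about -36 kcal/mol for this step.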